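A methoxy group, an acetyl group and a pyridine ring sit on or next to the reacting atoms of the reaction as drawn: `C[C:4](=[O:7])[C:2](c1ccncc1)=[C:6]=[O:5].CO[C:8]#[CH:3]>>CO[c:8]1[o:7][c:4](C)[c:2](-c2ccncc2)[c:6](=[O:5])[cH:3]1`. The step drawn here, read from left to right, is a [4+2] cycloaddition of an alpha-oxoketene with an alkyne to a 4H-pyran-4-one. In `C[C:4](=[O:7])[C:2](c1ccncc1)=[C:6]=[O:5]`, C2 bears the pyridine ring, joined through the ring carbon opposite the nitrogen, and the acetyl group, whose carbonyl carbon C4 holds a methyl group and the oxygen O7. C2 is also doubly bonded to C6, and C6 is doubly bonded to O5; these three atoms make up the ketene unit. In `CO[C:8]#[CH:3]`, a triple bond joins C8 and C3. C8 bears the methoxy group through its oxygen, and C3 bears one hydrogen. Two bonds form between the partners. The acetyl oxygen O7 bonds to the methoxy-bearing carbon C8, giving the new bond O7-C8. The ketene carbon C6 bonds to the hydrogen-bearing carbon C3, giving the new bond C6-C3. Within the former oxoketene, O7-C4 drops to a single bond, C2-C6 drops to a single bond, and C4-C2 rises to a double bond. C8-C3, a triple bond in the alkyne, is a double bond in the product. In `CO[c:8]1[cH:3][c:6](=[O:5])[c:2](-c2ccncc2)[c:4](C)[o:7]1`, the new six-membered ring holds O7 as its ring oxygen and C6 as its carbonyl carbon, with O5 on it. C8 bears the methoxy group, C4 the methyl group, C2 the pyridine ring and C3 its hydrogen. Barriers from the separated molecules, in electronic energy, in the gas phase, on geometries optimised at B3LYP-D3(BJ)/def2-SVP. -6.3 kcal/mol: by so much this step's barrier moves from B3LYP/def2-SVP, 11.6 kcal/mol, to B3LYP-D3(BJ)/def2-SVP, 5.3 kcal/mol. The 127 steps of its class computed alike show -6.0 kcal/mol in the median for that change, eight of ten between -6.9 kcal/mol and -5.2 kcal/mol: this step lies inside that span. Add the class's median to a barrier at B3LYP/def2-SVP: in eight of ten or more of these steps the sum lay within 0.9 kcal/mol of the barrier at B3LYP-D3(BJ)/def2-SVP; on a next step of the class allow for as much. For this step the sum is 5.6 kcal/mol and the barrier at B3LYP-D3(BJ)/def2-SVP 5.3 kcal/mol: 0.3 kcal/mol apart, within the allowance; with nothing added the two barriers lie 6.3 kcal/mol apart; this step is itself among the 127 steps counted.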